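`CC[N:5]=[N+:4]=[N-:1].c1cncc(C[C:6]#[CH:2])c1>>CC[n:5]1[n:4][n:1][cH:2][c:6]1Cc1cccnc1`

`C=C[N:5]=[N+:4]=[N-:1].c1cncc(C[C:6]#[CH:2])c1>>C=C[n:5]1[n:4][n:1][cH:2][c:6]1Cc1cccnc1`

The two reactions drawn here belong to one class: read from left to right, each is a 1,3-dipolar cycloaddition of an azide to an alkyne.

Both reactions share one alkyne, a pyridine ring that carries a methylene linker at the position next but one to the ring nitrogen. The linker ends in a carbon-carbon triple bond between C6 and C2, with C6 attached to the methylene and a hydrogen on the terminal carbon C2. Both also share the azide chain, the three nitrogens N5, N4 and N1 in a row, with N4 formally positive, N1 formally negative and N5 bearing the substituent. Two bonds form in each reaction: N5-C6 and N1-C2. The drawing marks no bond as broken; the link between C6 and C2 remains as a ring bond in the product, and the three nitrogens remain connected in a row. The one group that is changed stands on N5: the ethyl member carries a saturated two-carbon chain there, the vinyl member a two-carbon chain with a carbon-carbon double bond. In each member this group is bonded directly to N5, an atom that gains a bond, N5-C6. The products are triazoles, five-membered rings of three nitrogens and two carbons, with the group on N5, the methylene-linked pyridine ring on the neighbouring C6 and a hydrogen on C2.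

A barrier means, for both members, the height above the separated molecules; gaps of 1.0 kcal/mol or less are left uncalled; each structure is optimised at B3LYP-D3(BJ)/def2-SVP, and the harmonic frequencies are computed on it at the same level; all barriers here come from one level, B3LYP-D3(BJ)/def2-SVP, in the gas phase; a zero-point-corrected energy holds the electronic energy and the zero-point energy of the harmonic vibrations.

The ethyl member's barrier stands at 10.2 kcal/mol and the vinyl member's at 12.0 kcal/mol in electronic energy; the gap is 1.8 kcal/mol, and the lower barrier is the ethyl member's.

In the zero-point-corrected energy one finds a barrier of 11.1 kcal/mol for the ethyl member and of 12.7 kcal/mol for the vinyl member; between the two lies a gap of 1.6 kcal/mol, the ethyl member being the lower.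

The ethyl member's barrier moves by +0.9 kcal/mol from electronic energy to the zero-point-corrected energy, the vinyl member's by +0.7 kcal/mol; with its sign, as the vinyl member's barrier less the ethyl member's, the gap reads +1.8 kcal/mol and then +1.6 kcal/mol: a move of 0.2 kcal/mol.

Among 420 counted pairs that 327 reactions of the class form, a single barrier moves by a median of 0.7 kcal/mol, the gap of a pair by a median of 0.1 kcal/mol, signs left aside; eight of ten gaps stay within 0.2 kcal/mol; 226 of the pairs have a gap that is called in electronic energy: in the zero-point-corrected energy the order is kept in 208 of these, turned round in none and too close to call in 18; this pair is one of those counted.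

When a further pair of the class is taken up, the gap in the zero-point-corrected energy is estimated as the gap in electronic energy, plus or minus 0.2 kcal/mol in eight cases of ten; the barriers themselves move at least twice as far: 0.7 kcal/mol in the median against 0.1 kcal/mol; none of these numbers says how accurate the harmonic treatment is.

Worked on this pair: a move of 0.2 kcal/mol, within the allowance of 0.2 kcal/mol; the order of the two holds, with the ethyl member the lower in electronic energy as in the zero-point-corrected energy.

How often such an estimate holds was counted on some computed cases of the class; for further cases it may hold less often.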